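Notes to self on the allyl ether `[CH2:3]=[CH:11][CH2:4][O:6][c:9]1[c:12](C)[cH:7][cH:5]c[c:10]1C`. Start from what is drawn. O6 sits on ring carbon C9 and carries the allyl chain C4, C11, C3, with C3 as the terminal methylene end. Both ring carbons next to C9, namely C12 and C10, bear a methyl group, so neither ortho position has a hydrogen. With labels the step is `C[c:12]1[c:9]([O:6][CH2:4][CH:11]=[CH2:3])[c:10](C)c[cH:5][cH:7]1>>C[C@:12]1([CH2:3][CH:11]=[CH2:4])[C:9](=[O:6])[C:10](C)=C[CH:5]=[CH:7]1`.

Reading across the arrow: C12-C3 forms and O6-C4 breaks. C9-O6 rises to a double bond, and C4-C11 rises to a double bond while C11-C3 drops to a single bond. C12 ends up bonded to four carbons, holding both the methyl group and the allyl chain, and the product `[CH2:4]=[CH:11][CH2:3][C@:12]1(C)[CH:7]=[CH:5]C=[C:10](C)[C:9]1=[O:6]` is a cyclohexadienone. At the saddle point six of the labelled atoms, C12, C9, O6, C4, C11 and C3, form a ring, in a chair shape; the change at C7-C5 lies outside that ring.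

The saddle point and the minima on both sides were optimised at B3LYP-D3(BJ)/def2-SVP, and every other level is a single point on those structures. How high is the barrier, and how does the number differ from level to level? Convention for everything below: what follows is electronic energy at B3LYP-D3(BJ)/def2-SVP in the gas phase wherever nothing else is named, with each barrier counted from the reactant at its lowest located minimum.

For the climb the geometry's own level gives a 30.7 kcal/mol barrier in electronic energy above the reactant at its lowest located minimum at B3LYP-D3(BJ)/def2-SVP in the gas phase. Across the step it returns an 8.3 kcal/mol reaction energy in electronic energy between the separate, relaxed molecules of the two sides at B3LYP-D3(BJ)/def2-SVP in the gas phase.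

Next, the level without the D3 term in its name, where the calculation finds a 36.0 kcal/mol barrier in electronic energy above the reactant at its lowest located minimum at B3LYP/def2-SVP//B3LYP-D3(BJ)/def2-SVP in the gas phase. As a shift, going from B3LYP-D3(BJ)/def2-SVP to B3LYP/def2-SVP//B3LYP-D3(BJ)/def2-SVP, in electronic energy in the gas phase, raises the barrier, counted from the reactant at its lowest located minimum, by 5.3 kcal/mol. The energy of the step is here a 10.6 kcal/mol reaction energy in electronic energy between the separate, relaxed molecules of the two sides at B3LYP/def2-SVP//B3LYP-D3(BJ)/def2-SVP in the gas phase.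

Then the other basis set, with a 29.1 kcal/mol barrier in electronic energy above the reactant at its lowest located minimum at B3LYP-D3(BJ)/def2-TZVP//B3LYP-D3(BJ)/def2-SVP in the gas phase. Here going from B3LYP-D3(BJ)/def2-SVP to B3LYP-D3(BJ)/def2-TZVP//B3LYP-D3(BJ)/def2-SVP, in electronic energy in the gas phase, lowers the barrier, counted from the reactant at its lowest located minimum, by 1.6 kcal/mol. Product against reactant comes to a 7.3 kcal/mol reaction energy in electronic energy between the separate, relaxed molecules of the two sides at B3LYP-D3(BJ)/def2-TZVP//B3LYP-D3(BJ)/def2-SVP in the gas phase.

Finally the remaining level, which has a 40.1 kcal/mol barrier in electronic energy above the reactant at its lowest located minimum at M06-2X/def2-SVP//B3LYP-D3(BJ)/def2-SVP in the gas phase. Its value across the step is a 10.3 kcal/mol reaction energy in electronic energy between the separate, relaxed molecules of the two sides at M06-2X/def2-SVP//B3LYP-D3(BJ)/def2-SVP in the gas phase. Against the geometry's own level, going from B3LYP-D3(BJ)/def2-SVP to M06-2X/def2-SVP//B3LYP-D3(BJ)/def2-SVP, in electronic energy in the gas phase, raises the barrier, counted from the reactant at its lowest located minimum, by 9.5 kcal/mol.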